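Student: When somebody quotes "the barrier" for this cycloaddition, which number do they mean?

Tutor: Look at the structures before any number. The three-atom partner `[CH:8]#[N+:4][NH-:7]` has C8 with one hydrogen at one end, N4 with a formal positive charge in the middle, and N7 with one hydrogen and a formal negative charge at the other end. The alkene `CC(=O)N[CH:5]=[CH2:6]` has an unsubstituted methylene end, C6, while C5 bears the nitrogen of the acetamido group. The bonds C8-C6 and N7-C5 form, and the reacting atoms make a ring of five atoms at the transition state. The product `CC(=O)N[C@@H:5]1[NH:7][N:4]=[CH:8][CH2:6]1` keeps the acetamido group on C5, next to N7.

From the structures alone, the forecaster reasoned that the dipole is a high-energy species whose bending should cost little energy. It reasoned that the orbital gap to this alkene would be small, so the climb from the complex was expected to be easy. The forecaster argued that pi bonding is traded for two sigma bonds, and it expected an energy release to go with that trade.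

Now a convention is needed: what follows is electronic energy at ωB97M-V/def2-TZVP on geometries from B3LYP-D3(BJ)/def2-SVP in the gas phase wherever nothing else is named, with each barrier counted from the complex of the two partners. In that convention the calculation finds a 14.9 kcal/mol barrier in electronic energy above the complex of the two partners at ωB97M-V/def2-TZVP//B3LYP-D3(BJ)/def2-SVP in the gas phase. On the height of the climb, the blind forecast of 11.0 kcal/mol for the barrier in electronic energy above the complex of the two partners at ωB97M-V/def2-TZVP//B3LYP-D3(BJ)/def2-SVP in the gas phase was 3.9 kcal/mol too low. The far end of the path lies at a reaction energy in electronic energy between the minima at the two ends of the path at ωB97M-V/def2-TZVP//B3LYP-D3(BJ)/def2-SVP in the gas phase that comes to -59.6 kcal/mol. The blind forecast of -55.0 kcal/mol for the reaction energy in electronic energy between the minima at the two ends of the path at ωB97M-V/def2-TZVP//B3LYP-D3(BJ)/def2-SVP in the gas phase was 4.6 kcal/mol too high.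

The same saddle point can be quoted in other kinds of energy. With the vibrational ground state included, going from electronic energy to electronic energy with zero-point energy at B3LYP-D3(BJ)/def2-SVP in the gas phase moves the barrier, counted from the complex of the two partners, by 0.1 kcal/mol, which counts as about the same. The enthalpy of activation is the difference in heat content between saddle point and starting complex, thermal terms included. Here it appears as a 14.0 kcal/mol barrier in enthalpy above the complex of the two partners at ωB97M-V/def2-TZVP//B3LYP-D3(BJ)/def2-SVP in the gas phase. The next kind is free energy: going from electronic energy to free energy (harmonic, 1 atm) at B3LYP-D3(BJ)/def2-SVP in the gas phase raises the barrier, counted from the complex of the two partners, by 2.4 kcal/mol. The harmonic value itself is a 17.3 kcal/mol barrier in free energy (harmonic, 1 atm) above the complex of the two partners at ωB97M-V/def2-TZVP//B3LYP-D3(BJ)/def2-SVP in the gas phase.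

Then comes the level of theory, on unchanged geometries: with the saddle point and the minima on both sides kept as optimised at B3LYP-D3(BJ)/def2-SVP, the barrier in electronic energy above the complex of the two partners in the gas phase comes to 13.9 kcal/mol at B3LYP-D3(BJ)/def2-SVP, 14.1 kcal/mol at B3LYP/6-31G(d), 13.4 kcal/mol at B3LYP-D3(BJ)/def2-TZVP, 14.5 kcal/mol at M06-2X/6-311+G(d,p) and 14.9 kcal/mol at ωB97M-V/def2-TZVP. Against the geometry's own level, going from B3LYP-D3(BJ)/def2-SVP to M06-2X/6-311+G(d,p)//B3LYP-D3(BJ)/def2-SVP, in electronic energy in the gas phase, moves the barrier, counted from the complex of the two partners, by 0.6 kcal/mol, which counts as about the same.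

Back at the home level, with the low modes treated after Grimme and the other standard state, the answer is a 16.3 kcal/mol barrier in free energy (low modes after Grimme, 1 M) above the complex of the two partners at ωB97M-V/def2-TZVP//B3LYP-D3(BJ)/def2-SVP in the gas phase.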